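What can be trusted before any calculation? Only the drawing, so start there: `CN1[CH2:1][CH:9]=[C:6](c2cccc(C#N)c2)[CH2:4]1>>Cn1[cH:1][cH:9][c:6](-c2cccc(C#N)c2)[cH:4]1.[H][H]`. The ring nitrogen carries a methyl group and is bonded to both C1 and C4. Each of these two carbons holds a departing hydrogen, H1 on C1 and H4 on C4. C6 stands next to C4 and carries a phenyl ring that bears a cyano group. C9 lies between C1 and C6 and carries one hydrogen, and C9-C6 is the double bond of the ring as drawn.

Which bonds must change? H1-C1 and C4-H4 break, and H1-H4 forms. C1-C9 and C6-C4 gain double-bond character, and C9-C6 drops to a single bond. As drawn, from left to right, this step is a loss of dihydrogen from a five-membered ring (a 1,4-elimination across the ring).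

What might one foresee from this alone? The forecaster reasoned that two strong carbon-hydrogen bonds had to be broken at once in a compressed geometry. It thought that the nitrogen lone pair and the aryl group would help only a little. For the overall energy, the forecaster argued that the new aromatic ring and the released dihydrogen would repay only part of the cost of the two carbon-hydrogen bonds. It concluded that the step would be mildly uphill in electronic energy.

A sceptic next asks how any figure is to be counted. Barriers are counted from the reactant at its lowest located minimum; unless something else is named they are given in electronic energy, in the gas phase, at ωB97M-V/def2-TZVP//B3LYP-D3(BJ)/def2-SVP.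

How tall is the climb, then? The calculation gives a 47.8 kcal/mol barrier in electronic energy above the reactant at its lowest located minimum at ωB97M-V/def2-TZVP//B3LYP-D3(BJ)/def2-SVP in the gas phase. The blind forecast of 44.0 kcal/mol for the barrier in electronic energy above the reactant at its lowest located minimum at ωB97M-V/def2-TZVP//B3LYP-D3(BJ)/def2-SVP in the gas phase came out 3.8 kcal/mol too low.

Does the figure depend on the starting point of the count? The minimum at the reactant end of the path is a zero of its own, and from there the saddle point stands at a 47.8 kcal/mol barrier in electronic energy above the minimum at the reactant end of the path at ωB97M-V/def2-TZVP//B3LYP-D3(BJ)/def2-SVP in the gas phase.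

Does it depend on the level of theory? Keep the geometries and vary the energy evaluation: the barrier in electronic energy above the reactant at its lowest located minimum in the gas phase, always with the saddle point and the minima on both sides as optimised at B3LYP-D3(BJ)/def2-SVP, comes to 45.6 kcal/mol at B3LYP-D3(BJ)/def2-SVP, 49.9 kcal/mol at B3LYP/6-31G(d), 46.3 kcal/mol at B3LYP-D3(BJ)/def2-TZVP, 44.6 kcal/mol at PBE0-D3(BJ)/def2-SVP and 47.8 kcal/mol at ωB97M-V/def2-TZVP.

What does each change do on its own, set against the level of the geometry? Three tests answer that. In electronic energy in the gas phase, the change from B3LYP-D3(BJ)/def2-SVP to B3LYP/6-31G(d)//B3LYP-D3(BJ)/def2-SVP raises the barrier, counted from the reactant at its lowest located minimum, by 4.3 kcal/mol. The second test concerns the basis set: in electronic energy in the gas phase, the change from B3LYP-D3(BJ)/def2-SVP to B3LYP-D3(BJ)/def2-TZVP//B3LYP-D3(BJ)/def2-SVP moves the barrier, counted from the reactant at its lowest located minimum, by 0.8 kcal/mol, which counts as about the same. The third swaps the functional: in electronic energy in the gas phase, the change from B3LYP-D3(BJ)/def2-SVP to PBE0-D3(BJ)/def2-SVP//B3LYP-D3(BJ)/def2-SVP moves the barrier, counted from the reactant at its lowest located minimum, by 1.0 kcal/mol, which counts as about the same.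

Where does the step lead? The geometry's own level yields a 2.4 kcal/mol reaction energy in electronic energy between the minima at the two ends of the path at B3LYP-D3(BJ)/def2-SVP in the gas phase. The path's ends also carry a 4.1 kcal/mol reaction energy in electronic energy between the minima at the two ends of the path at ωB97M-V/def2-TZVP//B3LYP-D3(BJ)/def2-SVP in the gas phase. The separated products come with a 5.6 kcal/mol reaction energy in electronic energy between the separate, relaxed molecules of the two sides at ωB97M-V/def2-TZVP//B3LYP-D3(BJ)/def2-SVP in the gas phase. The blind forecast of 8.0 kcal/mol for the reaction energy in electronic energy between the separate, relaxed molecules of the two sides at ωB97M-V/def2-TZVP//B3LYP-D3(BJ)/def2-SVP in the gas phase came out 2.4 kcal/mol too high.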